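How far along its path does the saddle point lie for `O=[C:2]=[CH:1]C(F)(F)F.C[C:4](F)=[C:6]=O>>C[C@@:4]1(F)[C:2](=O)[C@H:1](C(F)(F)F)[C:6]1=O`, and where does that stand among steps of its kind?

Start with the bonds. Two have to be made: C1-C6 and C2-C4. Each joins a carbon of one ketene to a carbon of the other. Nothing has to be cut outright, and every atom of both ketenes ends up in the product. The change in the old skeleton is one of order: C1-C2 drops to a single bond, and C4-C6 drops to a single bond.

As drawn, from left to right, this step is a [2+2] cycloaddition of two ketenes to a cyclobutane-1,3-dione.

Now take the partners one at a time, and look at what each reacting atom carries. In `O=[C:2]=[CH:1]C(F)(F)F`, C2 is the central ketene carbon: it has a double bond to its oxygen and a double bond to C1. C1 is the end carbon, and it bears one hydrogen and the trifluoromethyl group. In `C[C:4](F)=[C:6]=O`, C6 is the central ketene carbon, with a double bond to its oxygen and a double bond to C4. C4 is the end carbon, and it bears a methyl group and a fluorine atom, with no hydrogen on it.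

Next read the new connections. C1-C6 ties the end carbon that holds the trifluoromethyl group to the central carbon of its partner. C2-C4 ties the other central carbon to the end carbon that holds the methyl group and the fluorine.

The product `C[C@]1(F)C(=O)[C@@H](C(F)(F)F)C1=O` has a four-membered carbon ring with two carbonyl groups. Going round it in `C[C@@:4]1(F)[C:2](=O)[C@H:1](C(F)(F)F)[C:6]1=O`, one meets C4, C2, C1 and C6, then C4 again. C2 and C6 are the carbonyl carbons, and each keeps its oxygen. They alternate around the ring with the two substituted carbons. C1 keeps its hydrogen and its trifluoromethyl group, C4 keeps its methyl group and its fluorine, and both are drawn with a defined configuration.

That gives the question a definite shape: at the saddle point, how much of C1-C6 and how much of C2-C4 is in place? To answer it, the path was followed from the saddle point down to both ends, the complex of the two ketenes on one side and the product on the other.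

Counted from the complex of the two partners, the energies are electronic, at B3LYP-D3(BJ)/def2-SVP in the gas phase; how far a bond has come is measured by the share made of its change in Wiberg bond order from end to end of the path. This step's barrier is 15.0 kcal/mol and its reaction energy -28.0 kcal/mol. The saddle point has C1-C6 at 1.65 Å (bond order 0.73) and C2-C4 at 2.57 Å (bond order 0.17).

49%: so far, on the mean, the two forming bonds have come at the saddle point; over 68 steps of the class, computed alike, the median is 39%, and the middle eight tenths run from 29% to 47%: this step lies over the upper end of that span. Halved at the median of their reaction energies, -27.8 kcal/mol, these steps show a median of 33% at the saddle points of the more downhill half and of 43% in the other half: in this class the bonds have come less far at the saddle points of the more downhill steps; this step is of the more downhill half. Its class beside two others computed alike, in the order of their median reaction energies; each gives that median and the median of how far the bonds have come at the saddle points: an allylboration of an aldehyde, 67 steps: -36.4 kcal/mol, 38%; this step's class, 68 steps: -27.8 kcal/mol, 39%; a loss of carbon monoxide from a furan-2,3-dione to an alpha-oxoketene, 158 steps: +18.8 kcal/mol, 69%. Of every 100 steps of this step's class 99 have the bond in C1-C6's place further along at the saddle point, 1 the one in C2-C4's place, and in 0 the two are level or no call can be made; in this step C1-C6 is the further along.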